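A: What stays the same on both sides of this step?

B: Every bond stays, as the drawing has it: `[O:7]=C(N)c1[c:5]([NH:2][C:4]([C:8](C)(C)C)=[O:6])[s:3]c2CCCCCc12`. The thiophene ring, the saturated carbon ring fused to it, the primary carboxamide and the tert-butyl group all come through intact.

A: Where is the moving part?

B: It is C4-N2. N2 carries H2 and joins C5 of the thiophene ring, while C4 carries O6 and joins C8, the central carbon of the tert-butyl group. S3 is bonded to C5, and the carboxamide holding O7 sits on the neighbouring ring carbon.

A: What kind of step is that?

B: The step is a rotation around the bond from carbon to nitrogen of an N-aryl amide.

A: Where do the figures come from?

B: The neural network potential OrbMol v2 yielded both energies and geometries.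

A: And what did the forecaster reason from the drawing alone?

B: The forecaster saw C4-N2 as an amide bond with partial double character, as N2 shared its lone pair with the carbonyl. Turning it broke that sharing, the forecaster reasoned, which placed the transition state near a perpendicular geometry, with N2 pyramidal and the bond stretched. The forecaster mistook the thiophene ring, which is π-rich despite its electron-withdrawing carboxamide, for an electron-poor one, and judged that the ring also drew on that lone pair and that the tert-butyl group strained the form it left, and both effects trimmed the barrier. Against this, the forecaster weighed the unusual hold on that form, with H2 reaching O7 in a hydrogen bond and O6 resting against S3. The forecaster reasoned that the contact with S3 was lost on turning while the hydrogen bond largely survived, which left a barrier near that of a normal secondary amide. In the form it reached, the forecaster pictured C5 pressed against the tert-butyl group, forcing the ring out of plane at a cost in conjugation and in the hydrogen bond. That bulk and those lost contacts, the forecaster concluded, pushed the final form well uphill.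

A: What did the calculation find?

B: Gas-phase electronic energy is meant, counted from the first minimum. The path crosses a 19.5 kcal/mol barrier. The path began from one initial conformer. Counted from the start, the final form is 12.0 kcal/mol higher. The profile also holds a barrier of 7.5 kcal/mol for the way back.

A: How did the forecast fare on those energies?

B: For the barrier the forecast came to 18.0 kcal/mol, 1.5 kcal/mol too low. The forecast of 9.0 kcal/mol for the end minus the start came out 3.0 kcal/mol too low.

A: What happens along the axis itself?

B: C4-N2 is 1.36 Å in the form it leaves, 1.44 Å in the transition state and 1.39 Å in the form it reaches. The forecast of 1.44 Å for the axis at the transition state met the computed value. In the form it leaves the angle sum at N2 is 360°, at the transition state about 345°, in the form it reaches 358°.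

A: Which atoms trade places around it?

B: The side of O6 is held by C5 in the form it leaves and by H2 in the form it reaches. At the transition state the torsion O6-C4-N2-H2 comes to 40°; it is about -175° in the form it leaves and about 5° in the form it reaches. The torsion angle O6-C4-N2-C5 reads -91° in the transition state, against about 0° in the form it leaves and about 165° in the form it reaches.

A: Does anything beyond the axis move?

B: The group joined through C8-C4 turns as well. C4-C8 is 1.53 Å in the form it leaves, 1.53 Å at the saddle and 1.54 Å in the form it reaches. N2-C5 turns as well on the way. The tilt about N2-C5, counted from flat, reads about 35° in the transition structure, against about 0° in the form it leaves and about 85° in the form it reaches.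

A: What becomes of the link between H2 and the carboxamide?

B: H2···O7 is 1.9 Å in the form it leaves, 1.9 Å at the saddle point and 3.5 Å in the form it reaches.

A: What was the model trained to reproduce?

B: The potential imitates ωB97M-V in def2-TZVPD.

A: Were both ways over the top followed?

B: Only one of the two ways over the top was calculated.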